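`C[c:5]1[n:1][cH:6][cH:4][n:11][n:7]1.C[C:10](C(F)(F)F)=[CH2:3]>>C[C@@:5]12[N:1]=[CH:6][C@@H:4]([N:11]=[N:7]1)[C@:10](C)(C(F)(F)F)[CH2:3]2`

`C[c:5]1[n:1][cH:6][cH:4][n:11][n:7]1.C[C:10](C)=[CH2:3]>>C[C@:5]12[N:1]=[CH:6][C@H:4]([N:11]=[N:7]1)[C:10](C)(C)[CH2:3]2`

One class holds both reactions shown: taken from left to right as drawn, either one is a Diels-Alder reaction of an azine with an alkene or allene.

In the trifluoromethyl member and the methyl member alike, one partner on the left-hand side is the same six-membered ring, running C5, N1, C6, C4, N11, N7 and back to C5; it holds three nitrogen atoms and carries a methyl group on C5. The other partner in each is an alkene whose methylene carbon C3 is double-bonded to C10, and C10 bears a methyl group. On the right-hand side of each stands one molecule, a bicycle whose bridgeheads C5 and C4 are linked by three bridges of two atoms each: N1 and C6, N7 and N11, C3 and C10. Two bonds form, C5-C3 and C4-C10, and no pair of bonded atoms is parted. C3-C10 drops to a single bond. In the former ring, N7-N11 and N1-C6 are double bonds on the right-hand side, while C5-N7, N11-C4, C5-N1 and C6-C4 are single bonds.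

The one change from member to member is the remaining substituent on C10: a trifluoromethyl group in the trifluoromethyl member, a methyl group in the methyl member. On the left-hand side this group stands on C10, an alkene carbon. On the right-hand side it stands on the same atom, now a ring carbon with four carbon neighbours, directly on an atom of the new bond C4-C10.

For both members the reaction energy is taken between the separate, relaxed molecules of the two sides, right-hand side less left-hand side; the four numbers rest on the structures optimised at B3LYP-D3(BJ)/def2-SVP, on which the harmonic frequencies are computed at the same level; a difference of 1.0 kcal/mol or less is too close to call; above that, the lower reaction energy is the more negative or less positive one; the four reaction energies are computed at B3LYP-D3(BJ)/def2-SVP for the gas phase; in the free energies the temperature is 298.15 K and each molecule is an ideal gas at 1 atm; a product that is one molecule has less free motion than the two reactants had, and only the free energy counts that loss of entropy.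

In electronic energy the reaction energy of the trifluoromethyl member is -14.1 kcal/mol and that of the methyl member -12.5 kcal/mol; the difference comes to 1.6 kcal/mol, and the lower value belongs to the trifluoromethyl member.

In free energy, 5.2 kcal/mol is computed as the reaction energy of the trifluoromethyl member, 6.3 kcal/mol as that of the methyl member, so that the trifluoromethyl member lies 1.1 kcal/mol lower.

The difference, the methyl member's reaction energy less the trifluoromethyl member's, is itself a reaction energy: that of a formal exchange, the methyl member's reaction run forwards and the trifluoromethyl member's run backwards.

From electronic energy to free energy, +19.3 kcal/mol is the shift of the trifluoromethyl member's reaction energy and +18.8 kcal/mol that of the methyl member's; with its sign, the difference is +1.6 kcal/mol before and +1.1 kcal/mol after the change, 0.5 kcal/mol apart.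

For 319 counted pairs from 277 reactions of the class, the median shift of a reaction energy is 18.9 kcal/mol in size, the median change of a difference 0.6 kcal/mol; eight in ten differences change by 1.1 kcal/mol or less; of 233 pairs with a lower member in electronic energy, that member is still the lower in free energy in 213, the other one in none, and the call is too close in 20; the pairs counted for the class include this pair.

For one more pair from the class, the difference in free energy can be put equal to the one in electronic energy, a rule that is off by 1.1 kcal/mol or less eight times out of ten; the ranking is kept in 213 of 233 ranked pairs; a difference changes by 0.6 kcal/mol in the median, a reaction energy on its own shifts by 18.9 kcal/mol: at least twice as much; the 1.1 kcal/mol reflects how the differences scatter, not how accurate the harmonic treatment is.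

In this pair the difference changes by 0.5 kcal/mol, within the rule's 1.1 kcal/mol; the ranking is the same both times: the trifluoromethyl member lies lower in electronic energy and in free energy.

How often such an estimate holds was counted on some computed cases of the class; for further cases it may hold less often.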